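Notes to self on the methyl shift, starting at the reactant end, with every bond still as drawn. The reactant is `[H]/[N:8]=[C:7](\ON)[O:3][CH3:4]`. C7 carries three heteroatom neighbours: the imine nitrogen N8, which holds one hydrogen; the oxygen O3, which holds the methyl carbon C4; and the oxygen of the aminooxy group, which takes no part in what changes. The product is `NO[C:7]([NH:8][CH3:4])=[O:3]`. Comparing the two drawings: the methyl group sits on O3 at the start and on N8 at the end. So C4-O3 breaks and C4-N8 forms. Around C7 the drawing shifts as well: C7-O3 rises to a double bond, and C7-N8 drops to a single bond. The reacting atoms are C4, O3, C7 and N8, and at the transition state they form a ring of four atoms, with the methyl carbon bridging between the oxygen and the nitrogen that both hang on C7.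

Questions to carry along the path. Where do the atoms stand near the start of the stretch in which the bonds change, and what is the energy there? Where on that stretch does the transition state lie? How high is the barrier? Do the bonds change in one go or in separate phases? What is left to do near the product end?

Conventions, so I can read these notes later: the level is B3LYP-D3(BJ)/def2-SVP in the gas phase and the energies are given in electronic energy, unless something else is named; a barrier is counted from the minimum at the reactant end of the path. Also, the bond orders are of Wiberg's kind, in the IAO basis.

Start with the methyl carbon and its two distances, the one to O3 that it has and the one to N8 that it wants. In the calculation, at 2% of the stretch of the path in which the bonds change the electronic energy at B3LYP-D3(BJ)/def2-SVP in the gas phase is 18.9 kcal/mol above the minimum at the reactant end of the path, with C4-N8 at 2.40 Å (bond order 0.03), C4-O3 at 1.64 Å (0.85).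

Next thing to look at is the top of the path, with the methyl carbon held between its two partners. The computed path says that the transition state comes at 49% of the stretch of the path in which the bonds change. By a second measure, judged by how far the bond changes have come, the transition state is central. The two bonds to C4 can be compared there too: C4-O3 is further along than C4-N8 at the transition state. For the midpoints of the two changes, C4-O3 reaches half of its change at 44% of the stretch of the path in which the bonds change, and C4-N8 reaches half of its change at 54% of that stretch. On the question of phases, along the path the bonds change in one stage.

Now the height. The climb to that four-membered arrangement comes out as a barrier of 56.0 kcal/mol in electronic energy above the minimum at the reactant end of the path at B3LYP-D3(BJ)/def2-SVP in the gas phase. A single-point check on the same geometries gives a barrier of 57.1 kcal/mol in electronic energy above the minimum at the reactant end of the path at ωB97M-V/def2-TZVP//B3LYP-D3(BJ)/def2-SVP in the gas phase.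

Last, the product side. What to watch here is the methyl carbon settling on N8 and the gap opening to O3, which is by now the carbonyl oxygen of the drawn product. Close to the end of the stretch, at 96% of the stretch of the path in which the bonds change the electronic energy at B3LYP-D3(BJ)/def2-SVP in the gas phase is 11.2 kcal/mol above the minimum at the reactant end of the path, with C4-N8 at 1.75 Å (bond order 0.91), C4-O3 at 2.32 Å (0.03).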